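Read from the structures, the reacting carbon at one end of the chain carries a cyano group, the reacting carbon at the other end is an unsubstituted methylene, and the thiocarbonyl carbon carries two phenyl groups: `N#C/[CH:3]=[CH:4]/[CH:7]=[CH2:9].c1ccc([C:6](c2ccccc2)=[S:5])cc1>>N#C[C@@H:3]1[CH:4]=[CH:7][CH2:9][S:5][C:6]1(c1ccccc1)c1ccccc1`.

The step drawn here, read from left to right, is a hetero-Diels-Alder reaction of a diene with a thiocarbonyl compound.

The diene is an open chain of four carbons, C3, C4, C7 and C9, with double bonds between C3 and C4 and between C7 and C9, and a single bond between C4 and C7. C3 bears one hydrogen and the cyano group, C4 and C7 each bear one hydrogen, and C9 is the methylene end. The double bond between C3 and C4 is drawn trans, with the cyano group and C7 on opposite sides of it. In the thiocarbonyl compound, C6 is double-bonded to S5, and S5 is terminal, bonded to C6 alone. C6 is joined to two identical phenyl rings.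

Two bonds form: C3-C6 closes between the cyano-bearing carbon and the thiocarbonyl carbon, and C9-S5 closes between the methylene end and the sulfur. In the same step, C3-C4 drops to a single bond, C7-C9 drops to a single bond, and C4-C7 rises to a double bond. C6-S5 drops to a single bond.

The product is a six-membered ring holding one sulfur atom. C3 is a new stereocentre with a defined configuration, bearing hydrogen and the cyano group, while C6 now bears no double bond and carries its two phenyl groups beside S5 and C3.

Harmonic frequencies, geometries and energies all come from B3LYP-D3(BJ)/def2-SVP; ideal gases, 1 atm each, 298.15 K; both barriers are heights above the separated molecules; throughout this class two molecules meet at the saddle point. A free energy of activation holds more than the electronic barrier: the changes in zero-point energy and thermal enthalpy, and the entropy change times minus the temperature. This step's barrier: 4.1 kcal/mol in electronic energy, 19.1 kcal/mol in free energy; the correction is +15.0 kcal/mol. By itself the entropy term is +14.5 kcal/mol: two molecules that moved freely are one unit at the saddle point, and that motion is now vibration. Counted over 148 of the class's steps, the correction has a median of +14.7 kcal/mol; the middle four fifths reach from +13.8 kcal/mol to +15.8 kcal/mol; the step told here lies inside that range. To estimate a further step of this class, add 14.7 kcal/mol to its electronic barrier and expect to be within 1.1 kcal/mol, as for at least four in five counted steps. On this step the rule predicts 18.8 kcal/mol, the calculation finds 19.1 kcal/mol, 0.3 kcal/mol away, inside the margin. With the geometries unchanged, a better level, ωB97M-V/def2-TZVP, gives this step an electronic barrier of 12.7 kcal/mol.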